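`O=c1o[cH:4][c:1](C(F)(F)F)[cH:5][cH:3]1.CCOC(=O)[C:2]#[CH:7]`

As drawn, the trifluoromethyl group sits on C1 of the ring in `O=c1o[cH:4][c:1](C(F)(F)F)[cH:5][cH:3]1`, and C1 is bonded to C4 and C5. C4 also carries the ring oxygen, while C3 stands next to the ring carbonyl group. Its ring carbons C3, C5, C1 and C4 run in an unbroken chain, with C3 and C4 at the two ends. In the alkyne `CCOC(=O)[C:2]#[CH:7]`, the ester group sits on C2 and a hydrogen on C7. The whole step reads `O=c1o[cH:4][c:1](C(F)(F)F)[cH:5][cH:3]1.CCOC(=O)[C:2]#[CH:7]>>CCOC(=O)[C:2]1=[CH:7][C@H:3]2C(=O)O[C@@H:4]1[C:1](C(F)(F)F)=[CH:5]2`. Two bonds form, C3-C7 and C4-C2, and the product as drawn has double bonds at C5-C1 and C7-C2.

The step drawn here, read from left to right, is a Diels-Alder reaction of a 2-pyrone with an alkyne.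

From the structures one would expect a single concerted event with one transition state. The forecaster reasoned that neither partner could stabilise a zwitterion or a diradical well enough. The forecaster judged both partners to be electron poor. It reasoned that the lactone and the trifluoromethyl group would deactivate the ring as a diene. It expected the frontier orbital gap to be wide and the barrier to be high for a cycloaddition. The forecaster argued that the ester group would polarise the triple bond and make C7 the electrophilic carbon. It reasoned that C4 would be less nucleophilic, and it expected C3-C7 to change before C4-C2. The forecaster concluded that a high barrier and an exothermic ring closure would make the transition state central.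

Throughout what comes next, energies are given in electronic energy at B3LYP-D3(BJ)/def2-SVP in the gas phase, unless something else is named, and a barrier is counted from the complex of the two partners. Likewise, by bond order is meant the Wiberg bond order in the IAO basis, by charge the IAO charge.

For the contacts C3-C7 and C4-C2, at 24% of the stretch of the path in which the bonds change the electronic energy at B3LYP-D3(BJ)/def2-SVP in the gas phase is 20.2 kcal/mol above the complex of the two partners, with C3-C7 at 2.36 Å (bond order 0.17), C4-C2 at 2.43 Å (0.13).

Where does the transition state lie? The transition state comes at 41% of the stretch of the path in which the bonds change. The blind forecast that the transition state would be central does not hold: the two forming bonds have made 34% of their change in bond order at the transition state, on average: by that measure (under 40% early, over 60% late) it is early; where it lies on the way, in per cent of the stretch, is another measure.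

How high is the barrier? The computed answer is a barrier in electronic energy above the complex of the two partners at ωB97M-V/def2-TZVP//B3LYP-D3(BJ)/def2-SVP in the gas phase that comes to 26.0 kcal/mol. Beside it stands a barrier in electronic energy above the complex of the two partners at B3LYP-D3(BJ)/def2-SVP in the gas phase that comes to 24.0 kcal/mol. The blind forecast of 25.0 kcal/mol for the barrier in electronic energy above the complex of the two partners at B3LYP-D3(BJ)/def2-SVP in the gas phase came out 1.0 kcal/mol too high, which counts as a hit.

For the two new bonds, C3-C7 is half changed at 51% of the stretch of the path in which the bonds change; C4-C2 is half changed at 54% of that stretch. The blind forecast that C3-C7 would change before C4-C2 along the path stays open: the calculation does not settle it. For the profile as a whole, the forecast that the path would run in one stage holds: the path runs in one stage.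

Looking once more at C3-C7 and C4-C2, at 100% of the stretch of the path in which the bonds change the electronic energy at B3LYP-D3(BJ)/def2-SVP in the gas phase is 19.4 kcal/mol below the complex of the two partners, with C3-C7 at 1.59 Å (bond order 0.95), C4-C2 at 1.57 Å (0.93). The point at 100% of that stretch is not the path's end: its energy stands 16.8 kcal/mol above the minimum at the product end of the path. The step as a whole has a reaction energy in electronic energy between the minima at the two ends of the path at B3LYP-D3(BJ)/def2-SVP in the gas phase that comes to -36.2 kcal/mol.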